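How far along its path does the saddle point of this step lie, how does that go with the reaction energy inside its class and from class to class, and does this step go with its class? At the reactant end of the path, before any bond has started to change, there are two molecules and no bond between them. The reaction as drawn is `[CH:6]#[N+:7][NH-:8].CN(C)C(=O)[CH:3]=[CH2:2]>>CN(C)C(=O)[C@@H:3]1[NH:8][N:7]=[CH:6][CH2:2]1`. As drawn, from left to right, this step is a 1,3-dipolar cycloaddition of a nitrile imine to an alkene.

The nitrile imine is `[CH:6]#[N+:7][NH-:8]`, a chain of three atoms. C6 carries one hydrogen and is joined to N7 by a triple bond. N7 bears the formal positive charge and carries no hydrogen. N8, at the other end of the chain, bears the formal negative charge and carries one hydrogen. Beyond those two hydrogens, the chain has no substituent.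

The alkene is `CN(C)C(=O)[CH:3]=[CH2:2]`. C2 is its methylene end, with two hydrogens and no other group. C3 carries one hydrogen and the dimethylamide group, attached through the carbonyl carbon, and the amide nitrogen bears two methyl groups. Of the four atoms that take up new bonds, C3 alone carries a group other than hydrogen.

Reading across the arrow, two bonds form. C6-C2 joins the carbon end of the chain to the methylene end of the alkene. N8-C3 joins the nitrogen end of the chain to the alkene carbon that bears the amide group. C6-N7 drops to a double bond, and C2-C3 drops to a single bond. The product is `CN(C)C(=O)[C@@H:3]1[NH:8][N:7]=[CH:6][CH2:2]1`. In it, C6 and N8 each keep their hydrogen, and the formal charges on N7 and N8 are gone. C2 is now a methylene group between C6 and C3. C3 is bonded to N8 and C2, keeps the dimethylamide group and is drawn with a defined configuration. At the saddle point the reacting atoms form a ring of five atoms, and the amide carbonyl group there is s-cis to the reacting C2-C3 double bond.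

Counted from the complex of the two partners, the energies are electronic, at B3LYP-D3(BJ)/def2-SVP in the gas phase; how far a bond has come is measured by the share made of its change in Wiberg bond order from end to end of the path. The step has a barrier of 8.4 kcal/mol and a reaction energy of -52.5 kcal/mol. At the saddle point C6-C2 measures 2.26 Å (bond order 0.28) and N8-C3 measures 2.53 Å (bond order 0.18). 23%: so far, on the mean, the two forming bonds have come at the saddle point; over 273 steps of the class, computed alike, the median is 23%, and the middle eight tenths run from 19% to 26%: this step lies inside that span. Halved at the median of their reaction energies, -56.0 kcal/mol, these steps show a median of 22% at the saddle points of the more downhill half and of 25% in the other half: in this class the bonds have come less far at the saddle points of the more downhill steps; this step is of the less downhill half. From class to class: of the 87 classes computed alike, the third whose median reaction energies are the most downhill (-107.9 kcal/mol to -31.5 kcal/mol) has its classes' saddle points at a median of 27%, the middle third 39%, the third at the uphill end (-9.5 kcal/mol to +39.7 kcal/mol) 51%; this step's class, at -56.0 kcal/mol, is of the first third; for related steps textbooks know this direction, the more downhill the earlier the saddle point, as the Hammond postulate. Eight of ten or more of the steps of this step's class keep within 4 points of its median; allow for as much on a next step of the class; less far the more downhill that next step is.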